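`CCC[C:7]([C-:6](C#N)[N+:1](C1CC1)=[CH2:3])=[O:4]`

Read as drawn, the reactant places its charges on neighbouring atoms. N1 bears a cyclopropyl group, is doubly bonded to the methylene carbon C3 and carries a formal positive charge. Its third neighbour, C6, carries a formal negative charge and bears a cyano group and the acyl carbon C7. C7 holds a propyl chain and is doubly bonded to the oxygen O4. The step as drawn is `CCC[C:7]([C-:6](C#N)[N+:1](C1CC1)=[CH2:3])=[O:4]>>CCC[C:7]1=[C:6](C#N)[N:1](C2CC2)[CH2:3][O:4]1`.

The step drawn here, read from left to right, is a ring closure of an acyl azomethine ylide to a 4-oxazoline.

The one new bond drawn is C3-O4, and it closes a five-membered ring of N1, C3, O4, C7 and C6. In the product, C6-C7 rises to a double bond, while N1-C3 and C7-O4 each drop to a single bond. The cyclopropyl group stays on N1, the cyano group on C6 and the propyl chain on C7.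

How high is the saddle point between these two minima, and what is the reaction energy? How far do those numbers differ from one level to another? The saddle point and the minima on both sides were optimised at B3LYP-D3(BJ)/def2-SVP, and every other level here is a single point on those geometries. Unless something else is named, barriers are counted from the reactant at its lowest located minimum and given in electronic energy, in the gas phase, at B3LYP-D3(BJ)/def2-SVP.

The climb to the saddle point comes out as a barrier of 9.4 kcal/mol at B3LYP-D3(BJ)/def2-SVP in the gas phase, in electronic energy, above the reactant at its lowest located minimum. Between the two minima, the calculation finds a -5.9 kcal/mol reaction energy at B3LYP-D3(BJ)/def2-SVP in the gas phase, in electronic energy, between the reactant and the product, each at its lowest located minimum.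

Stripping the dispersion term leaves a barrier of 8.7 kcal/mol at B3LYP/def2-SVP//B3LYP-D3(BJ)/def2-SVP in the gas phase, in electronic energy, above the reactant at its lowest located minimum. Its counterpart for the whole ring closure is a -8.3 kcal/mol reaction energy at B3LYP/def2-SVP//B3LYP-D3(BJ)/def2-SVP in the gas phase, in electronic energy, between the reactant and the product, each at its lowest located minimum. At B3LYP-D3(BJ)/def2-SVP, in electronic energy, the D3(BJ) dispersion term moves the barrier, counted from the reactant at its lowest located minimum, by 0.7 kcal/mol: the two values count as about the same.

Three single-point levels remain, taken here in the order of their names. The next one yields a barrier of 10.3 kcal/mol at M06-2X/def2-TZVP//B3LYP-D3(BJ)/def2-SVP in the gas phase, in electronic energy, above the reactant at its lowest located minimum. For the ring closure as a whole, it returns a -10.9 kcal/mol reaction energy at M06-2X/def2-TZVP//B3LYP-D3(BJ)/def2-SVP in the gas phase, in electronic energy, between the reactant and the product, each at its lowest located minimum. With B3LYP-D3(BJ)/def2-SVP as the reference, M06-2X/def2-TZVP//B3LYP-D3(BJ)/def2-SVP moves the barrier, counted from the reactant at its lowest located minimum, by no more than 0.9 kcal/mol, in electronic energy in the gas phase: the two values count as about the same.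

Then comes a barrier of 7.7 kcal/mol at PBE0-D3(BJ)/def2-TZVP//B3LYP-D3(BJ)/def2-SVP in the gas phase, in electronic energy, above the reactant at its lowest located minimum, and the closure carries a -10.7 kcal/mol reaction energy at PBE0-D3(BJ)/def2-TZVP//B3LYP-D3(BJ)/def2-SVP in the gas phase, in electronic energy, between the reactant and the product, each at its lowest located minimum. With B3LYP-D3(BJ)/def2-SVP as the reference, PBE0-D3(BJ)/def2-TZVP//B3LYP-D3(BJ)/def2-SVP gives a barrier, counted from the reactant at its lowest located minimum, that is 1.7 kcal/mol lower, in electronic energy in the gas phase.

The last single point has a barrier of 8.5 kcal/mol at ωB97X-D/def2-TZVP//B3LYP-D3(BJ)/def2-SVP in the gas phase, in electronic energy, above the reactant at its lowest located minimum. Beside it stands a -11.0 kcal/mol reaction energy at ωB97X-D/def2-TZVP//B3LYP-D3(BJ)/def2-SVP in the gas phase, in electronic energy, between the reactant and the product, each at its lowest located minimum. With B3LYP-D3(BJ)/def2-SVP as the reference, ωB97X-D/def2-TZVP//B3LYP-D3(BJ)/def2-SVP moves the barrier, counted from the reactant at its lowest located minimum, by no more than 0.9 kcal/mol, in electronic energy in the gas phase: the two values count as about the same.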